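Notes to self, structures first: `FC(F)(F)[C:4]1=[CH:8][CH2:9][N:3]=[N:7][C@@H:6]1c1ccccc1>>FC(F)(F)/[C:4]([CH:8]=[CH2:9])=[CH:6]/c1ccccc1.[N:3]#[N:7]`.

C6 carries the phenyl group and is bonded to N7. C4, its ring neighbour, carries the trifluoromethyl group and is double-bonded to C8. C9 is a plain methylene end on N3, and N3 is double-bonded to N7.

As drawn, from left to right, this step is a retro-Diels-Alder loss of dinitrogen from a 3,6-dihydropyridazine to a diene.

Reading the drawing: C9-N3 breaks and C6-N7 breaks. C4-C8 drops to a single bond. C4-C6 rises to a double bond, and so does C8-C9. The N3 and N7 pair leaves as dinitrogen.

From the structures one would expect the strong triple bond of the departing dinitrogen to pay off already at the transition state. The forecaster reasoned that the ring had no special stabilisation to lose. The phenyl group on C6 should conjugate with the developing C4-C6 double bond, and it should spread any radical character as C6-N7 stretches. The trifluoromethyl group on C4 was thought to polarise the forming diene and slightly weaken the ring. Those features were expected to set the barrier.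

The forecaster expected the step to run downhill. It reasoned that two carbon-nitrogen single bonds would be traded for an extra carbon-carbon pi bond and a nitrogen-nitrogen triple bond. Conjugation of the product diene with the phenyl ring should add to that.

How high is the saddle point, then? Convention first: unless something else is named, an energy here is an electronic energy at ωB97M-V/def2-TZVP on geometries from B3LYP-D3(BJ)/def2-SVP in the gas phase, and a barrier is counted from the reactant at its lowest located minimum. The calculation puts this step at a barrier in electronic energy above the reactant at its lowest located minimum at ωB97M-V/def2-TZVP//B3LYP-D3(BJ)/def2-SVP in the gas phase that comes to 13.1 kcal/mol. The blind forecast of 26.0 kcal/mol for the barrier in electronic energy above the reactant at its lowest located minimum at ωB97M-V/def2-TZVP//B3LYP-D3(BJ)/def2-SVP in the gas phase came out 12.9 kcal/mol too high.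

Next, swap the method on the same geometries. With the saddle point and the minima on both sides kept as optimised at B3LYP-D3(BJ)/def2-SVP, the barrier in electronic energy above the reactant at its lowest located minimum in the gas phase comes to 9.4 kcal/mol at B3LYP-D3(BJ)/def2-SVP, 8.5 kcal/mol at B3LYP/6-31G(d), 7.4 kcal/mol at B3LYP-D3(BJ)/def2-TZVP, 11.7 kcal/mol at PBE0-D3(BJ)/def2-TZVP and 13.1 kcal/mol at ωB97M-V/def2-TZVP. Now the shifts, one at a time, each against the geometry's own level. To start, in electronic energy in the gas phase, the change from B3LYP-D3(BJ)/def2-SVP to B3LYP/6-31G(d)//B3LYP-D3(BJ)/def2-SVP moves the barrier, counted from the reactant at its lowest located minimum, by 0.9 kcal/mol, which counts as about the same. Next, in electronic energy in the gas phase, the change from B3LYP-D3(BJ)/def2-SVP to B3LYP-D3(BJ)/def2-TZVP//B3LYP-D3(BJ)/def2-SVP lowers the barrier, counted from the reactant at its lowest located minimum, by 2.0 kcal/mol. And for the third, in electronic energy in the gas phase, the change from B3LYP-D3(BJ)/def2-SVP to PBE0-D3(BJ)/def2-TZVP//B3LYP-D3(BJ)/def2-SVP raises the barrier, counted from the reactant at its lowest located minimum, by 2.3 kcal/mol.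

Where does the step lead? The path ends with a reaction energy of -36.3 kcal/mol in electronic energy between the minima at the two ends of the path at ωB97M-V/def2-TZVP//B3LYP-D3(BJ)/def2-SVP in the gas phase. The same minima show a reaction energy of -32.2 kcal/mol in electronic energy between the minima at the two ends of the path at B3LYP-D3(BJ)/def2-SVP in the gas phase. The two sides show a reaction energy of -36.5 kcal/mol in electronic energy between the separate, relaxed molecules of the two sides at ωB97M-V/def2-TZVP//B3LYP-D3(BJ)/def2-SVP in the gas phase. The blind forecast of -48.0 kcal/mol for the reaction energy in electronic energy between the separate, relaxed molecules of the two sides at ωB97M-V/def2-TZVP//B3LYP-D3(BJ)/def2-SVP in the gas phase came out 11.5 kcal/mol too low.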